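Read the groups off the drawing: `O=C(c1ccccn1)/[CH:6]=[CH:9]/c1c(cccc1)O.o1[cH:3][cH:4][cH:7][cH:8]1>>O=C(c1ccccn1)[C@H:6]1[C@@H:9]([C@@H:8]2O[C@H:3]1[CH:4]=[CH:7]2)c1c(O)cccc1`. C6 and C9 are the alkene carbons of the substrate. C6 carries a carbonyl group, whose other side holds a pyridine ring through the ring carbon next to nitrogen. C9 carries a benzene ring with a hydroxyl group on the carbon next to the point of attachment. In the furan, C3 and C8 are the two carbons bonded to the ring oxygen, and C4 and C7 lie between them.

In kind, the step is a Diels-Alder reaction.

Which bonds change in the drawing? Two bonds form, C9-C8 and C6-C3, and in the product the ring oxygen bridges C8 and C3. C6-C9, C8-C7 and C4-C3 turn into single bonds, and C7-C4 turns into a double bond. The origin of the geometries and energies is a neural network potential, OrbMol v2. The potential aims to copy ωB97M-V/def2-TZVPD. A small network trained on related steps at the potential's target DFT level corrected both geometries and energies.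

Here charges and Wiberg bond orders were computed with GFN2-xTB. How long are the two new bonds at the transition state? C9-C8 at the saddle point, 1.99 Å, is shorter than C6-C3, 2.20 Å.

How far has each of them formed at that point? The calculation returns a bond order of 0.45 for C9-C8 at the transition state and a bond order of 0.31 for C6-C3.

What lengths do these two bonds reach once they are made? The computed structures have C9-C8 measuring 1.57 Å at the end of the path and a C6-C3 distance of 1.57 Å at the path's end.

And what of the bonds that are present in the reactants? At the saddle point the picture is this for the substrate: the alkene linkage shows a bond order of 1.35 for C6-C9 in the transition state. In the furan ring the computed structure has a bond order of 1.27 for C8-C7, a bond order of 1.31 for C4-C3 and a bond order of 1.57 for C7-C4.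

Which partner gives electrons to the other? The furan has given up electron density at the saddle point, and the substrate has taken up electron density at the transition state.

What is the barrier? Throughout, gas-phase electronic energy is meant, measured from the two partners' complex. The computed step has a barrier of 23.7 kcal/mol. A single arrangement and conformer of the partners was followed, and a lower one may exist.

Where does the step finish? The computation returns a -3.8 kcal/mol reaction energy, between the path's two minima. The carbonyl group on the alkene lies under the diene (endo), and the other approach is not told here.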